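On the left of `c1cc([N+:8](=[CH2:10])[CH-:7][C:3]2=[C:1]([CH3:5])CCC2)co1>>c1cc([N:8]([CH3:10])/[CH:7]=[C:3]2/CCC[C:1]2=[CH2:5])co1`, C5 is a methyl carbon bearing H5 and sits on C1, a ring carbon of a cyclopentene, while C10 is an unsubstituted methylene on the positively charged nitrogen N8, which also carries a furan ring. The step drawn here, read from left to right, is a [1,6] shift of hydrogen from a methyl group, cis to the dipole on the far carbon of the vinyl group, to the methylene end of a vinyl azomethine ylide, giving an N-methyl-1-aminodiene.

The left-hand molecule is neutral overall and has two formal charges on neighbouring atoms, plus on N8 and minus on C7. C7 bears one hydrogen. The vinyl group of the ylide is the ring double bond C1-C3, with C3 attached to C7 and C1 as its far carbon. Counting along the chain from C5, the atoms run C1, C3, C7, N8 and C10, so C10 is the sixth atom of the chain. The right-hand molecule has no formal charges. One new bond stands on the product side, H5-C10, and one is gone, H5-C5. C10 is now a methyl carbon on N8, and C5 is a methylene carbon. N8-C10 drops to a single bond, and C1-C3 drops to a single bond. C5-C1 rises to a double bond, and C3-C7 rises to a double bond. These two double bonds are joined through C1-C3 and make up the diene, with N8 on its end carbon C7. Both stand outside the carbocycle, on the neighbouring ring carbons C1 and C3.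

A single level serves throughout, B3LYP-D3(BJ)/def2-SVP in the gas phase, for geometries and harmonic frequencies too; in this class one molecule becomes another; both reaction energies are taken between the reactant and the product, each at its lowest located minimum, the reactant side's energy being taken off the product side's. The correction of this step is +0.9 kcal/mol: its reaction energy is -24.2 kcal/mol in electronic energy and -23.3 kcal/mol with zero-point energy. Every vibration keeps some energy even at absolute zero, its zero-point energy, and the correction is the change of that energy; no molecule is gained or lost here, so the correction reflects stiffer or softer vibrations, not more or fewer of them. Class aside, over 17,607 computed steps in which one molecule becomes another, none larger than 26 non-hydrogen atoms, the corrections centre on a median of 0.0 kcal/mol, with four in five between -0.9 kcal/mol and +1.9 kcal/mol; without a class to go by, the rule by the count of molecules gives the estimate: the electronic reaction energy itself, with a margin of 1.9 kcal/mol. Counting this class alone, 127 steps give a median correction of +1.0 kcal/mol, four in five between +0.6 kcal/mol and +1.6 kcal/mol; this step's own correction lies inside that range. The class's own rule puts the reaction energy with zero-point energy of a further step of the class at its electronic reaction energy plus 1.0 kcal/mol, margin 0.6 kcal/mol (how far that range reaches from its median: at least four in five of the counted steps stay within that margin); the two margins come from how far the corrections scatter; the error of the level itself is in neither; this class's margin exceeds half of its median correction (0.6 kcal/mol against 1.0 kcal/mol): four in five counted steps are corrected the same way, by anything from +0.6 kcal/mol to +1.6 kcal/mol, so the class's rule gives the sign rather than the amount. Worked on this step, the rule by the count of molecules keeps -24.2 kcal/mol; the calculation has -23.3 kcal/mol; the two lie 0.9 kcal/mol apart, inside the count's margin of 1.9 kcal/mol. The class's rule, worked likewise: -24.2 kcal/mol plus 1.0 kcal/mol gives -23.2 kcal/mol, and that lies 0.1 kcal/mol from the computed -23.3 kcal/mol, inside the class's margin of 0.6 kcal/mol; of the two the class's rule lands nearer.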